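Where along its path does the saddle point of this step lie, and how does that place stand among the steps of its class?

At the reactant end of the path, before any bond has started to change, both molecules are intact, and the reaction as drawn is `[CH2:7]=[O+:4][O-:3].CCCC[OH:5]>>CCCC[O:5][CH2:7][O:4][OH:3]`.

As drawn, from left to right, this step is a gas-phase addition of the O-H bond of a single water or alcohol molecule across a carbonyl oxide.

The carbonyl oxide is `[CH2:7]=[O+:4][O-:3]`, a chain of three heavy atoms: C7, O4 and O3. C7 is a methylene carbon that bears two hydrogens and no other group, and it is doubly bonded to O4. O4, in the middle of the chain, carries the formal positive charge. O3, at the end of the chain, carries the formal negative charge and bears no group at all. The alcohol is `CCCC[OH:5]`, an unbranched butyl chain that ends in O5, and O5 carries H5. The carbon next to O5 is a methylene group, which makes this a primary alcohol. O5 therefore bears one carbon group and one hydrogen at the reactant end.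

Two bonds form and one breaks, all in the same step. C7-O5 forms, and this new bond joins the alcohol oxygen to the methylene carbon. O3-H5 forms, and this new bond puts the hydrogen on the end oxygen of the carbonyl oxide. O5-H5 breaks, and H5 is lost from the alcohol oxygen. As drawn, C7-O4 drops to a single bond. The two new bonds thus reach the two ends of the three-atom chain, with O4 between them, while O5 takes on the carbon and gives up the hydrogen.

The product is `CCCC[O:5][CH2:7][O:4][OH:3]`, one open chain. The butyl group sits on O5, O5 on C7, C7 on O4, O4 on O3, and the former H5 on O3 closes the chain. C7 now bears two oxygens, O5 and O4, beside its two hydrogens. The formal charges on O4 and O3 are gone, and the butyl chain is drawn alike on both sides.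

How far a bond has come means the share that it has made of its change in Wiberg bond order between the path's two ends; energies are electronic, at B3LYP-D3(BJ)/def2-SVP, in the gas phase, counted from the complex of the two partners.

3.0 kcal/mol up to the saddle point, -41.1 kcal/mol from end to end of the path.

The saddle point has C7-O5 at 2.05 Å (bond order 0.31), O3-H5 at 1.58 Å (bond order 0.21) and O5-H5 at 1.04 Å (bond order 0.67).

At the saddle point the three forming and breaking bonds have come 19% of their way on the mean; its class, 79 steps computed alike, has a median of 27%, with eight of ten from 20% to 32%: this step lies at the lower edge of that span, within a point of its end.

Of these steps the half with a reaction energy of -31.0 kcal/mol or under has its saddle points at a median of 23%, the other half at 29%: in this class the bonds have come less far at the saddle points of the more downhill steps; this step is of the more downhill half.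

The 167 classes computed alike, cut in three by their median reaction energies: in the most downhill third (-107.9 kcal/mol to -35.0 kcal/mol) the classes' saddle points lie at a median of 26%, in the middle third at 39%, in the third at the uphill end (-7.8 kcal/mol to +38.4 kcal/mol) at 51%; this step's class, at -31.0 kcal/mol, is of the middle third; for related steps textbooks know this direction, the more downhill the earlier the saddle point, as the Hammond postulate.

Within 7 points of the median of this step's class: there lie eight of ten or more of its steps, and so much a next step of the class has to allow for; less far the more downhill that next step is.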